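Where on its path does the saddle point of this step lie, and does the step go with the others of its class?

Start from the drawing, `CCC(=O)[C:5]1=[CH:4][C@@H:3](OC)[C:1]1=O>>CCC(=O)[C:5](/[CH:4]=[CH:3]/OC)=[C:1]=O`, and read off what sits on the reacting atoms. On the left stands a four-membered ring. Its atoms are C1, C3, C4 and C5, in the order C1, C3, C4, C5 around the ring. C1 is a ring carbonyl carbon: it carries a doubly bonded oxygen and no other group, and its two ring neighbours are C3 and C5. C3 is the one saturated ring atom. It carries a methoxy group and one hydrogen, and it is a stereocentre as drawn. C4 carries one hydrogen and is joined to C5 by a double bond. C5 bears the propanoyl group, a further carbonyl group with an ethyl chain, attached through its carbonyl carbon. So the bond C1-C3 has the ring carbonyl on one end and the methoxy group on the other, and the propanoyl group stands on C5, the ring atom next to C1.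

The step drawn here, read from left to right, is an electrocyclic ring opening of a cyclobutenone to a vinylketene.

Now go around the ring, one bond at a time. C1-C3 breaks, and with that the ring is gone. C1-C5 rises to a double bond, and C1, still holding its oxygen, becomes the central carbon of the ketene unit. C4-C3 rises to a double bond. C5-C4 drops to a single bond. Read the right-hand structure against this. C5 now has three carbon neighbours: C1, C4 and the carbonyl carbon of the propanoyl group. From C5 a two-carbon vinyl arm runs through C4 to C3, and C3 stands at its end with the methoxy group and one hydrogen, so it is a stereocentre no longer. Both sides hold the same atoms, and one molecule goes to one molecule. The propanoyl group stays on C5 and the methoxy group stays on C3, each with its own bonds intact.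

How far a bond has come means the share that it has made of its change in Wiberg bond order between the path's two ends; energies are electronic, at B3LYP-D3(BJ)/def2-SVP, in the gas phase, counted from the minimum at the reactant end of the path. The step has a barrier of 16.5 kcal/mol and a reaction energy of -15.8 kcal/mol. The saddle point has C1-C3 at 2.02 Å (bond order 0.44). There the breaking bond has come 51% of its way; in its class, 632 steps computed alike, the median is 59% and eight of ten lie between 56% and 63%: this step lies under the lower end of that span. These steps split at their median reaction energy, -1.5 kcal/mol: the half with the lower reaction energies has its saddle points at a median of 58%, the other half at 60%: in this class the bonds have come less far at the saddle points of the steps with the lower reaction energies; this step is of the half with the lower reaction energies. From class to class: of the 87 classes computed alike, the third whose median reaction energies are the most downhill (-107.9 kcal/mol to -31.5 kcal/mol) has its classes' saddle points at a median of 27%, the middle third 39%, the third at the uphill end (-9.5 kcal/mol to +39.7 kcal/mol) 51%; this step's class, at -1.5 kcal/mol, is of the last third; for related steps textbooks know this direction, the more downhill the earlier the saddle point, as the Hammond postulate.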